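`C/[CH:4]=[CH:9]/[CH:5]=[CH2:7].C1CC1[CH:8]=[O:1]`

Six atoms carry all the change at the saddle point: C4, C9, C5, C7, O1 and C8 form a ring there, and the arrangement is endo. What has to be known about each of them can be read from the structures. The diene `C/[CH:4]=[CH:9]/[CH:5]=[CH2:7]` supplies C4, C9, C5 and C7, with a methyl group on C4 and a methylene end at C7. The aldehyde `C1CC1[CH:8]=[O:1]` supplies C8 and O1, and C8 bears the cyclopropyl ring. In the product `C[C@@H:4]1[CH:9]=[CH:5][CH2:7][O:1][C@@H:8]1C1CC1` these atoms make up a ring of six as drawn.

Which bonds must change? C4-C8 forms and C7-O1 forms. Within the diene, C4-C9 drops to a single bond and C5-C7 drops to a single bond, while C9-C5 rises to a double bond. In the aldehyde, C8-O1 drops to a single bond. The cyclopropyl ring and the methyl group keep their bonds.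

How high is the saddle point, and how does the answer depend on the level that is asked? A number means nothing until its convention is fixed: barriers are counted from the separated molecules; unless something else is named they are given in electronic energy, in the gas phase, at B3LYP-D3(BJ)/def2-SVP. The saddle point and the minima on both sides were optimised at B3LYP-D3(BJ)/def2-SVP, and the other levels are single points on those geometries.

What does the geometry's own level say? The optimised structures yield a 23.2 kcal/mol barrier in electronic energy above the separated molecules at B3LYP-D3(BJ)/def2-SVP in the gas phase. And what is left once the ring has closed? The same level returns a reaction energy of -20.1 kcal/mol in electronic energy between the separate, relaxed molecules of the two sides at B3LYP-D3(BJ)/def2-SVP in the gas phase.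

Next comes the level that keeps the first part of the name and changes the second. What does it make of the barrier? The single points come to a 23.0 kcal/mol barrier in electronic energy above the separated molecules at B3LYP-D3(BJ)/6-31G(d)//B3LYP-D3(BJ)/def2-SVP in the gas phase. Set against the starting level, going from B3LYP-D3(BJ)/def2-SVP to B3LYP-D3(BJ)/6-31G(d)//B3LYP-D3(BJ)/def2-SVP, in electronic energy in the gas phase, moves the barrier, counted from the separated molecules, by 0.2 kcal/mol, which counts as about the same. For the two sides of the reaction this level has a reaction energy of -19.7 kcal/mol in electronic energy between the separate, relaxed molecules of the two sides at B3LYP-D3(BJ)/6-31G(d)//B3LYP-D3(BJ)/def2-SVP in the gas phase.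

What of the remaining level, whose name differs in both parts? In the calculation the step has a 24.6 kcal/mol barrier in electronic energy above the separated molecules at M06-2X/6-31G(d)//B3LYP-D3(BJ)/def2-SVP in the gas phase. The product side stands at a reaction energy of -26.9 kcal/mol in electronic energy between the separate, relaxed molecules of the two sides at M06-2X/6-31G(d)//B3LYP-D3(BJ)/def2-SVP in the gas phase. How does that barrier stand against the one at the geometry's own level? As for the shift, going from B3LYP-D3(BJ)/def2-SVP to M06-2X/6-31G(d)//B3LYP-D3(BJ)/def2-SVP, in electronic energy in the gas phase, raises the barrier, counted from the separated molecules, by 1.4 kcal/mol.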